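The question is what the step `C[C:3]1=NN2[C:4](C)=[CH:6][CH:7]21>>C[C:3]1=NN2[C:4]3(C)[CH:6]1[CH:7]23` does to its bonds, and where its barrier stands among the steps of its class. By its class are meant the steps of two public data sets, computed anew, that share its pattern of bonds formed, broken and changed in order between the same elements.

A methyl group sits on C3 and a second methyl group sits on C4, while C6 and C7 each carry one hydrogen. The reactant `C[C:4]1=[CH:6][CH:7]2[C:3](C)=NN12` consists of two four-membered rings that share the bond between C7 and one nitrogen. The first ring holds C3, C7 and both nitrogens, with a double bond from C3 to the nitrogen that is outside the shared bond. The second ring holds C4, C6, C7 and the shared nitrogen, with a double bond between C4 and C6. C7 is thus bonded to C3, C6, the shared nitrogen and its hydrogen. All four reacting atoms are carbons: C3, C4, C6 and C7.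

Two bonds form and one breaks. C7-C3 breaks, C3-C6 forms and C7-C4 forms, while C4-C6 drops to a single bond. C3 shifts its attachment from C7 to C6 and keeps its methyl group and its double bond to nitrogen. At the saddle point the reacting atoms form a ring of four atoms.

In the product `C[C:3]1=NN2[CH:7]3[CH:6]1[C:4]32C`, the new bond C7-C4 divides the old ring of C4, C6, C7 and the shared nitrogen into two three-membered rings. One holds C4, C6 and C7, and the other holds C4, C7 and the shared nitrogen. The new bond C3-C6 closes a five-membered ring of C3, C6, C7 and both nitrogens. C4 now bears its methyl group and three ring bonds to C6, C7 and nitrogen.

The geometries come from B3LYP-D3(BJ)/def2-SVP; the barriers, electronic energies in the gas phase, count from the minimum at the reactant end of the path. From B3LYP/def2-SVP to B3LYP-D3(BJ)/def2-SVP this step's barrier goes from 84.3 kcal/mol to 84.2 kcal/mol: by -0.1 kcal/mol. That move has a median of -0.5 kcal/mol in its class (256 steps computed alike) and runs from -1.8 kcal/mol to +0.2 kcal/mol in eight of ten: this step lies inside that span. The class's median move, -0.5 kcal/mol, is small: what counts on a next step of this class computed alike is the allowance: the barrier at B3LYP/def2-SVP with the median added came within 1.3 kcal/mol of the barrier at B3LYP-D3(BJ)/def2-SVP in eight of ten or more of these steps. For this step too the sum came within the allowance: 83.8 kcal/mol, 0.4 kcal/mol from its barrier at B3LYP-D3(BJ)/def2-SVP; without the median added the miss is 0.1 kcal/mol; this step is one of the 256 steps counted.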